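How do I read this step from its drawing, starting with the two molecules on the left and ending with the one on the right?

Start at the reacting atoms, in the reaction as drawn: `C[N:2]=[C:8]=Nc1ncco1.C[C:6](=[O:9])[OH:7]>>C[NH:2]/[C:8](=N/c1ncco1)[O:9][C:6](C)=[O:7]`. As drawn, from left to right, this step is an addition of a carboxylic acid to a carbodiimide over a ring of six, giving the O-acylisourea.

The carbodiimide `C[N:2]=[C:8]=Nc1ncco1` carries a methyl group on N2. The nitrogen on the other side of C8 carries an oxazole ring, attached through the ring carbon that stands between the ring oxygen and the ring nitrogen. The acid `C[C:6](=[O:9])[OH:7]` is acetic acid, with a methyl group on C6. Its carbonyl oxygen is O9, and its hydroxyl oxygen is O7, which holds H7.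

On the right stands one molecule, `C[NH:2]/[C:8](=N/c1ncco1)[O:9][C:6](C)=[O:7]`. Two bonds are new in it. C8-O9 ties the former carbonyl oxygen of the acid to the central carbon of the carbodiimide, and N2-H7 puts the acid's hydrogen on the nitrogen with the methyl group. O7-H7 is gone. N2-C8 drops to a single bond. O9-C6 drops to a single bond as well, and C6-O7 rises to a double bond. O7 is now the carbonyl oxygen of the acetyl group, and O9 is the link between that group and C8.

The class is one in which two molecules become one; the geometries, the harmonic frequencies and the energies all come from one level, B3LYP-D3(BJ)/def2-SVP in the gas phase; for both reaction energies the reactant side's energy is taken off the product side's: a difference between the separate, relaxed molecules of the two sides; free energies are for ideal gases at 298.15 K, each species at 1 atm; the entropy term of a correction is minus that temperature times the change of entropy, so a loss of entropy gives it a plus sign. This step's reaction energy: -25.4 kcal/mol in electronic energy, -9.8 kcal/mol in free energy; the correction is +15.6 kcal/mol. Two molecules end as one, so free motion has turned into vibration: the entropy term alone comes to +13.6 kcal/mol; zero-point energy and thermal enthalpy make up the other +2.0 kcal/mol of the correction. Over all 30,148 computed steps in which two molecules become one, whatever their class, none larger than 28 non-hydrogen atoms, +18.1 kcal/mol is the median correction, and from +16.0 kcal/mol to +19.8 kcal/mol lie four in five; for a step whose class is not counted, that gives the rule by the count of molecules: electronic reaction energy plus 18.1 kcal/mol, margin 2.1 kcal/mol. The margin is too narrow for some kinds of joining, though, whose correction is only about 15 kcal/mol. +15.3 kcal/mol is the median correction of 71 counted steps of this one class; four in five of them lie from +14.6 kcal/mol to +16.4 kcal/mol; this step's own correction lies inside that range. The reaction energy in free energy of a further step of this class is estimated as its electronic reaction energy plus 15.3 kcal/mol, the margin being 1.1 kcal/mol, that range's farthest reach from its median, which covers at least four in five of the counted steps; such a margin covers the correction alone and says nothing of how accurate either reaction energy is. The rule by the count of molecules, worked on this step, gives -7.3 kcal/mol where the calculation has -9.8 kcal/mol: 2.5 kcal/mol apart, outside that rule's margin of 2.1 kcal/mol. Worked with the class's median, -25.4 kcal/mol plus 15.3 kcal/mol comes to -10.1 kcal/mol, which lies 0.3 kcal/mol from the computed -9.8 kcal/mol, inside the class's margin of 1.1 kcal/mol; on this step the class's rule is the closer of the two.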